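Question: for the step `[CH:4]#[CH:1].C[B:9](C)[Cl:8]>>C[B:9](C)/[CH:4]=[CH:1]\[Cl:8]`, what barrier does the calculation give, and where does that barrier stand among steps of its class? Boron B9 carries two methyl groups and Cl8, while C4 and C1 each carry one hydrogen. The two partners are ethyne, `[CH:4]#[CH:1]`, and the boron compound `C[B:9](C)[Cl:8]`. As drawn, from left to right, this step is a haloboration of an alkyne, boron and the halogen adding to one side over four centres. Two bonds form and one breaks: B9-Cl8 is lost, C4-B9 joins boron to one alkyne carbon, and C1-Cl8 joins chlorine to the other. In the product `C[B:9](C)/[CH:4]=[CH:1]\[Cl:8]`, C4 bears boron, C1 bears chlorine, and these two new substituents lie cis across C4-C1, a double bond where ethyne has a triple bond. On geometries from B3LYP-D3(BJ)/def2-SVP throughout: electronic energies in the gas phase, with barriers from the separated molecules. This step's barrier is 22.1 kcal/mol at B3LYP/def2-SVP and 16.7 kcal/mol at B3LYP-D3(BJ)/def2-SVP: it moves by -5.4 kcal/mol. Eight of ten of the 53 steps of its class computed alike show a move between -10.4 kcal/mol and -6.1 kcal/mol, with a median of -8.0 kcal/mol: this step lies over the upper end of that span. To estimate the barrier at B3LYP-D3(BJ)/def2-SVP of a next step computed alike, take its barrier at B3LYP/def2-SVP, add the median of the class and keep 2.4 kcal/mol as allowance; eight of ten or more of the counted steps lay inside. If nothing is added, this step's barrier at B3LYP/def2-SVP is 5.4 kcal/mol off the one at B3LYP-D3(BJ)/def2-SVP; the sum with the median, 14.1 kcal/mol, is 2.6 kcal/mol off, outside the allowance. This step is one of the 53 steps counted.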